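Both paths start from the same two molecules, `[CH:1]#[N+:9][NH-:6]` and the alkyne `C[Si](C)(C)CC[C:4]#[CH:3]`. The first of these is a chain of three atoms: C1 bears a hydrogen and is triply bonded to N9, which carries the formal positive charge, and N6 at the other end bears a hydrogen and the formal negative charge. The alkyne has its triple bond between C3, which bears a hydrogen, and C4, which bears the two-carbon link to the trimethylsilyl group. Each end of the chain has to bond to one carbon of the alkyne. The ring of either product holds five atoms: C1, N9, N6, C3 and C4.

The fork lies in which carbon of the alkyne meets which end of the chain. On the substituted carbon at carbon path, drawn as `[CH:1]#[N+:9][NH-:6].C[Si](C)(C)CC[C:4]#[CH:3]>>C[Si](C)(C)CC[c:4]1[cH:1][n:9][nH:6][cH:3]1`, C1-C4 and N6-C3 form, and the side chain stands on a ring carbon flanked by two ring carbons, in `C[Si](C)(C)CCc1cn[nH]c1`. On the substituted carbon at nitrogen path, drawn as `[CH:1]#[N+:9][NH-:6].C[Si](C)(C)CC[C:4]#[CH:3]>>C[Si](C)(C)CC[c:4]1[nH:6][n:9][cH:1][cH:3]1`, C1-C3 and N6-C4 form, and the side chain stands on a ring carbon bonded to N6, in `C[Si](C)(C)CCc1ccn[nH]1`. The two products are isomers, differing in the place of that side chain. Three questions are open. How far apart are the reacting atoms at each saddle point? How high is each barrier from the shared starting molecules? Does the calculation separate the two paths at all?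

Take the substituted carbon at carbon path. The reacting atoms form a ring of five atoms, and the optimised structure has 2.31 Å for C1-C4 and 2.41 Å for N6-C3 at the transition state of the substituted carbon at carbon path. The substituted carbon at nitrogen path also has a ring of five reacting atoms, and its saddle point has 2.29 Å for C1-C3 and 2.49 Å for N6-C4 at the transition state of the substituted carbon at nitrogen path.

How high do these two structures lie? What follows is electronic energy at ωB97M-V/def2-TZVP on geometries from B3LYP-D3(BJ)/def2-SVP in the gas phase, with each barrier counted from the separated molecules, wherever nothing else is named. The barrier in electronic energy above the separated molecules at ωB97M-V/def2-TZVP//B3LYP-D3(BJ)/def2-SVP in the gas phase on the substituted carbon at carbon path, 9.3 kcal/mol, and that on the substituted carbon at nitrogen path, 9.5 kcal/mol, are about the same. Can this pair of barriers separate the paths? In the calculation, the barrier in electronic energy above the separated molecules at ωB97M-V/def2-TZVP//B3LYP-D3(BJ)/def2-SVP in the gas phase of the substituted carbon at nitrogen path and that of the substituted carbon at carbon path lie 0.2 kcal/mol apart, which counts as about the same. The substituted carbon at carbon path and the substituted carbon at nitrogen path lie too close to name a winner.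

The next question concerns the new bonds, and for it by bond order is meant the Wiberg bond order in the IAO basis, at B3LYP-D3(BJ)/def2-SVP. How far has each new bond come? C1-C4 stands at 18% of its change in bond order at the transition state of the substituted carbon at carbon path, and N6-C3 stands at 16% of its change in bond order. How do these two bonds compare? At the transition state of the substituted carbon at carbon path, C1-C4 and N6-C3 are about equally far along. On the other path, C1-C3 stands at 18% of its change in bond order at the transition state of the substituted carbon at nitrogen path, and N6-C4 stands at 13% of its change in bond order. And where do the saddle points stand along the reaction? The transition state is early in both paths.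

Each path ends in its ring, and the two products can be set side by side. Here the reaction energy in electronic energy between the separate, relaxed molecules of the two sides at ωB97M-V/def2-TZVP//B3LYP-D3(BJ)/def2-SVP in the gas phase on the substituted carbon at nitrogen path, -112.5 kcal/mol, is lower than that on the substituted carbon at carbon path, -110.2 kcal/mol. One further pair of barriers remains. The barrier in electronic energy above the separated molecules at B3LYP-D3(BJ)/def2-SVP in the gas phase on the substituted carbon at carbon path, 5.9 kcal/mol, and that on the substituted carbon at nitrogen path, 6.5 kcal/mol, are about the same.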